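`C1CC1[C:4]([CH:9]=[CH2:8])=[O:5].C1[CH:6]=[CH:1]1>>C1CC1[C:4]1=[CH:9][CH2:8][C@H:6]2C[C@H:1]2[O:5]1`

`CC(C)[C:4]([CH:9]=[CH2:8])=[O:5].C1[CH:6]=[CH:1]1>>CC(C)[C:4]1=[CH:9][CH2:8][C@H:6]2C[C@H:1]2[O:5]1`

Taken from left to right as drawn, the one reaction is a hetero-Diels-Alder reaction of a heterodiene with an alkene and so is the other.

One swap separates the two drawings: where the cyclopropyl member has a cyclopropyl ring on C4, the isopropyl member has an isopropyl group. The account of the bonds is common to both, so I write it once. Left-hand side: two separate molecules. One is the heterodiene, an open chain with O5 double-bonded to C4, C4 single-bonded to C9, and C9 double-bonded to C8, a methylene end. The other is cyclopropene, a three-membered ring whose double bond joins C6 and C1. Right-hand side: one molecule, a six-membered ring of O5, C4, C9, C8, C6 and C1, with the three-membered ring fused on at C6-C1. New on the right: C8-C6 forms and O5-C1 forms. C4-O5 drops to a single bond, C8-C9 drops to a single bond, and C6-C1 drops to a single bond, while C9-C4 rises to a double bond. The swapped group sits directly on C4 on both sides, and C4 is an atom whose bonds change. O5, its neighbour, takes up the new bond O5-C1.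

Structures are not part of the comparison: reactants and products are those optimised at B3LYP-D3(BJ)/def2-SVP for both levels; the reaction energies compared are electronic ones, for the gas phase; for both members the reaction energy is taken between the separate, relaxed molecules of the two sides, right-hand side less left-hand side; two reaction energies within 1.0 kcal/mol of each other are too close to call; otherwise the more negative one is named as the lower.

At B3LYP-D3(BJ)/def2-SVP, -54.5 kcal/mol is computed as the reaction energy of the cyclopropyl member, -56.5 kcal/mol as that of the isopropyl member: a difference of 2.0 kcal/mol, and the isopropyl member lies lower.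

The reaction energies at ωB97M-V/def2-TZVP are -52.6 kcal/mol (the cyclopropyl member) and -54.8 kcal/mol (the isopropyl member); the difference comes to 2.2 kcal/mol, and the lower value belongs to the isopropyl member.

On paper, the isopropyl member's reaction forwards and the cyclopropyl member's backwards add up to an exchange, whose energy is the isopropyl member's reaction energy less the cyclopropyl member's.

The cyclopropyl member's reaction energy shifts by +1.9 kcal/mol between B3LYP-D3(BJ)/def2-SVP and ωB97M-V/def2-TZVP; the isopropyl member's shifts by +1.7 kcal/mol: the difference goes from -2.0 kcal/mol to -2.2 kcal/mol, a change of 0.2 kcal/mol.

From 141 reactions of this class 112 pairs were formed and counted: by size, reaction energies shift by 0.7 kcal/mol in the median and differences change by 0.2 kcal/mol; eight in ten differences change by no more than 0.6 kcal/mol; ranking is possible at B3LYP-D3(BJ)/def2-SVP for 76 pairs: at ωB97M-V/def2-TZVP the ranking comes out the same in 74, opposite in none, too close to call in 2; that count includes this pair.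

Given a further pair from this class, take the difference at ωB97M-V/def2-TZVP to be its value at B3LYP-D3(BJ)/def2-SVP: within 0.6 kcal/mol of that value eight times out of ten; the ranking is kept in 74 of 76 ranked pairs; single reaction energies are shifted at least twice as much, 0.7 kcal/mol against 0.2 kcal/mol in the median; whether either level is right in itself, these counts do not say.

Carried over unchanged, this pair's difference would be off by 0.2 kcal/mol, within the 0.6 kcal/mol allowed; and the isopropyl member keeps the lower reaction energy from B3LYP-D3(BJ)/def2-SVP to ωB97M-V/def2-TZVP.

How often such an estimate holds was counted on some computed cases of the class; for further cases it may hold less often.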